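In `FC(F)(F)[C:7](/[CH:2]=[CH:3]\[CH:9]=[CH2:1])=[O:6]` the trifluoromethyl group sits on the carbonyl carbon C7, which also bears the oxygen O6. From C7 a chain of four carbons runs through C2, C3 and C9 to the methylene end C1, and the double bond between C2 and C3 is drawn cis. The product `FC(F)(F)[C:7]1=[CH:2][CH:3]=[CH:9][CH2:1][O:6]1` is a six-membered ring with one oxygen atom. The bond C1-O6 forms, and nothing is marked as breaking. As drawn, C9-C3 rises to a double bond and C2-C7 rises to a double bond. In turn C1-C9 drops to a single bond, C3-C2 drops to a single bond, and C7-O6 drops to a single bond.

From the structures one would expect an easy pericyclic closure. The forecaster reasoned that the six atoms already hang together in one chain, so that the cost should lie only in looping the chain and giving up part of its conjugation. The forecaster thought that the trifluoromethyl group polarises the chain and should bring the barrier down. It reasoned further that a ketone next to three fluorines would be destabilised, while the group should be better tolerated on the ring's vinyl ether carbon. The closure was therefore expected to release energy.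

A convention comes with the energies: what follows is electronic energy at ωB97M-V/def2-TZVP on geometries from B3LYP-D3(BJ)/def2-SVP in the gas phase wherever nothing else is named, with each barrier counted from the reactant at its lowest located minimum. For the ring closure the calculation finds a 21.8 kcal/mol barrier in electronic energy above the reactant at its lowest located minimum at ωB97M-V/def2-TZVP//B3LYP-D3(BJ)/def2-SVP in the gas phase. On the height of the saddle point, the blind forecast of 19.0 kcal/mol for the barrier in electronic energy above the reactant at its lowest located minimum at ωB97M-V/def2-TZVP//B3LYP-D3(BJ)/def2-SVP in the gas phase lies 2.8 kcal/mol under the calculated value. The balance between open chain and ring is a reaction energy in electronic energy between the separate, relaxed molecules of the two sides at ωB97M-V/def2-TZVP//B3LYP-D3(BJ)/def2-SVP in the gas phase that comes to -4.2 kcal/mol. The blind forecast of -9.0 kcal/mol for the reaction energy in electronic energy between the separate, relaxed molecules of the two sides at ωB97M-V/def2-TZVP//B3LYP-D3(BJ)/def2-SVP in the gas phase lies 4.8 kcal/mol under the calculated value. The same saddle point carries other numbers at other levels: on the geometries optimised at B3LYP-D3(BJ)/def2-SVP, the saddle point's and those of the minima on both sides, the barrier in electronic energy above the reactant at its lowest located minimum in the gas phase comes to 20.7 kcal/mol at B3LYP-D3(BJ)/def2-SVP, 22.7 kcal/mol at M06-2X/6-311+G(d,p), 22.8 kcal/mol at M06-2X/def2-TZVP, 22.8 kcal/mol at ωB97X-D/def2-TZVP and 21.8 kcal/mol at ωB97M-V/def2-TZVP. Against the geometry's own level, going from B3LYP-D3(BJ)/def2-SVP to M06-2X/6-311+G(d,p)//B3LYP-D3(BJ)/def2-SVP, in electronic energy in the gas phase, raises the barrier, counted from the reactant at its lowest located minimum, by 2.0 kcal/mol. With the other basis set, going from B3LYP-D3(BJ)/def2-SVP to M06-2X/def2-TZVP//B3LYP-D3(BJ)/def2-SVP, in electronic energy in the gas phase, raises the barrier, counted from the reactant at its lowest located minimum, by 2.0 kcal/mol. For the remaining functional, going from B3LYP-D3(BJ)/def2-SVP to ωB97X-D/def2-TZVP//B3LYP-D3(BJ)/def2-SVP, in electronic energy in the gas phase, raises the barrier, counted from the reactant at its lowest located minimum, by 2.1 kcal/mol.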